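`CS(=O)(=O)[N:7]=[N+:1]=[N-:3].COC(=O)O[CH:5]=[CH2:8]`

Five atoms stand in the ring in which the bonds change: N7, N1 and N3 of `CS(=O)(=O)[N:7]=[N+:1]=[N-:3]`, and C5 and C8 of `COC(=O)O[CH:5]=[CH2:8]`. On the product side they make up the ring of `COC(=O)O[C@@H:5]1[N:3]=[N:1][N:7](S(C)(=O)=O)[CH2:8]1`.

The step drawn here, read from left to right, is a 1,3-dipolar cycloaddition of an azide to an alkene.

N7 carries the sulfonyl group, N1 is the middle nitrogen of the chain, and N3 is its terminal nitrogen. C5 carries the oxygen of the carbonate group, and C8 is the methylene end of the alkene. Two bonds form, N7-C8 and N3-C5, so that each end of the nitrogen chain is tied to one carbon of the alkene. N7-N1 drops to a single bond, and C8-C5 drops to a single bond. As drawn in the ring, C5 carries a hydrogen, the carbonate oxygen, N3 and C8, while C8 carries two hydrogens, N7 and C5. The path from the reactant end to the product end is what stays open.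

Energies and bond orders now enter. The level is B3LYP-D3(BJ)/def2-SVP in the gas phase, the energies are given in electronic energy and a barrier is counted from the complex of the two partners, unless something else is named. By bond order is meant the Wiberg bond order in the IAO basis, by charge the IAO charge. The two distances to watch on the way up are N7-C8 and N3-C5. In the calculation, at 24% of the stretch of the path in which the bonds change, the electronic energy at B3LYP-D3(BJ)/def2-SVP in the gas phase is 19.5 kcal/mol above the complex of the two partners, with N7-C8 at 2.30 Å (bond order 0.15), N3-C5 at 2.41 Å (0.14).

Where does the transition state lie? 43% of the stretch of the path in which the bonds change lies before the transition state. How far have the forming bonds come there? The two forming bonds have made 34% of their change in bond order at the transition state, on average: by that measure (under 40% early, over 60% late) it is early; where it lies on the way, in per cent of the stretch, is another measure. How high does the saddle point stand? The calculation finds a barrier of 22.6 kcal/mol above the complex of the two partners, in electronic energy at B3LYP-D3(BJ)/def2-SVP in the gas phase. Beside it stands a barrier of 25.7 kcal/mol above the complex of the two partners, in electronic energy at ωB97M-V/def2-TZVP//B3LYP-D3(BJ)/def2-SVP in the gas phase.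

Two new bonds close the ring. Do N7-C8 and N3-C5 change one after the other, or at one time? Along the path N3-C5 and N7-C8 change together. Along the path the bonds change in one stage. And at the saddle point, which of the two has come further? At the transition state, N7-C8 and N3-C5 are about equally far along. Where in the stretch does each of them reach the midpoint of its change? N7-C8 has made half of its change by 56% of the stretch of the path in which the bonds change, and N3-C5 has made half of its change by 55% of that stretch.

Beyond the saddle point, the atoms to look at are N7 and C8, and N3 and C5. In the computed path, at 96% of the stretch of the path in which the bonds change, the electronic energy at B3LYP-D3(BJ)/def2-SVP in the gas phase is 9.4 kcal/mol below the complex of the two partners, with N7-C8 at 1.59 Å (bond order 0.89), N3-C5 at 1.61 Å (0.90). The point at 96% of that stretch is not the path's end: its energy stands 10.7 kcal/mol above the minimum at the product end of the path. For the whole step there is a reaction energy that comes to -20.1 kcal/mol between the minima at the two ends of the path, in electronic energy at B3LYP-D3(BJ)/def2-SVP in the gas phase.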